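`CC(C)(C)[c:5]1[n:8][n:9][cH:2][n:4][n:7]1.C[C:6]#[CH:1]`

A tert-butyl group sits on C5 of the ring and a hydrogen sits on C2, while in the alkyne a methyl group sits on C6 and a hydrogen on C1. Each of the two ring carbons has two nitrogen neighbours: N7 and N8 at C5, N4 and N9 at C2. The ring `CC(C)(C)c1nncnn1` has six atoms, two of them carbon and four nitrogen, and its partner is the alkyne `C#CC`. Drawn with its labels, the step is `CC(C)(C)[c:5]1[n:8][n:9][cH:2][n:4][n:7]1.C[C:6]#[CH:1]>>CC(C)(C)[C@:5]12[N:8]=[N:9][C@H:2]([N:4]=[N:7]1)[C:6](C)=[CH:1]2`. The step drawn here, read from left to right, is a Diels-Alder reaction of an azine with an alkyne. The drawing shows what must change: C5-C1 and C2-C6 form, and no bond breaks. In the drawn adduct N8-N9 and N7-N4 are double bonds, and C1-C6 is a double bond as well.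

The forecaster expected a single stage because no bond would break. The forecaster assumed that an alkyne would be a poor partner for this ring. It thought that the tert-butyl group on C5 would slow the reaction further. It guessed a height for the barrier from these two points. The forecaster reasoned that C2 would be the more electrophilic and less hindered end of the ring, so C2-C6 should run ahead of C5-C1. It expected a central transition state because the ring would have to distort and the linear alkyne would have to bend.

In what follows, unless something else is named, barriers are counted from the complex of the two partners and given in electronic energy, in the gas phase, at B3LYP-D3(BJ)/def2-SVP. As for how far a bond has changed, the bond orders are of Wiberg's kind, in the IAO basis and the charges are IAO charges.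

Where does the transition state lie?
42% of the stretch of the path in which the bonds change lies before the transition state. The climb to it comes out as a barrier that comes to 23.5 kcal/mol in electronic energy above the complex of the two partners at ωB97M-V/def2-TZVP//B3LYP-D3(BJ)/def2-SVP in the gas phase. Beside it stands a barrier that comes to 21.5 kcal/mol in electronic energy above the complex of the two partners at B3LYP-D3(BJ)/def2-SVP in the gas phase. The blind forecast of 22.0 kcal/mol for the barrier in electronic energy above the complex of the two partners at B3LYP-D3(BJ)/def2-SVP in the gas phase turned out 0.5 kcal/mol too high, which counts as a hit. On the place of the saddle point, the blind forecast that the transition state would be central does not hold: early or late is judged here by the bond orders: on average the two forming bonds have come 31% of their way at the transition state (early under 40%, late over 60%), which makes it early; the place on the way, in per cent of the stretch, is a second measure.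

The bonds to watch on the way onward are C5-C1 and C2-C6. For this pair, the point at 49% of the stretch of the path in which the bonds change has an electronic energy at B3LYP-D3(BJ)/def2-SVP in the gas phase of 20.8 kcal/mol above the complex of the two partners, with 2.10 Å for C5-C1 (bond order 0.42), 2.14 Å for C2-C6 (0.38). Does either bond change first?
The blind forecast that C2-C6 would change before C5-C1 along the path does not hold: along the path C5-C1 and C2-C6 change together. C5-C1 reaches half of its change at 55% of the stretch of the path in which the bonds change, while C2-C6 reaches half of its change at 57% of that stretch. And how many stages does the path have?
The blind forecast that the path would run in one stage holds: along the path the bonds change in one stage.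

Then, for the same C5-C1 and C2-C6, the point at 100% of the stretch of the path in which the bonds change has an electronic energy at B3LYP-D3(BJ)/def2-SVP in the gas phase of 25.5 kcal/mol below the complex of the two partners, with 1.59 Å for C5-C1 (bond order 0.97), 1.54 Å for C2-C6 (0.97). The point at 100% of that stretch is not the path's end: its energy stands 7.0 kcal/mol above the minimum at the product end of the path. The calculation gives a reaction energy of -32.5 kcal/mol in electronic energy between the minima at the two ends of the path at B3LYP-D3(BJ)/def2-SVP in the gas phase.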